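The step as drawn is `CN(c1nc2nonc2n[c:7]1[O-:9])c1ccccc1.[CH3:2][Cl:5]>>[CH3:2][O:9][c:7]1c(nc2c(n1)non2)N(c1ccccc1)C.[Cl-:5]`. The oxygen O9 bears the formal negative charge and is bonded to the ring carbon C7. One neighbour of C7 is a ring nitrogen; the other is a ring carbon that bears a nitrogen with a methyl group and a phenyl group. The six-membered ring holds two nitrogens and is fused to a five-membered ring of two nitrogens and one oxygen. On the other partner, C2 carries three hydrogens and the chlorine Cl5. As drawn, the step is a displacement of halide from an alkyl halide by an aryloxide. O9-C2 forms and C2-Cl5 breaks, which leaves chloride and a methyl group on O9. Three questions open from these structures: how far has each of the two bonds changed at the transition state, which partner gives electrons to the other, and how high is the step?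

For reference, the computed structures have a C2-Cl5 length of 1.81 Å in the path's first minimum and O9-C2 at 1.43 Å at the product end of the path. Between these two pictures stands a structure with O9-C2 at 1.87 Å and C2-Cl5 at 2.38 Å at the saddle point. Here GFN2-xTB gave the Wiberg bond orders and the charges. In these terms the same structure carries an O9-C2 bond order of 0.46 at the transition state and a C2-Cl5 bond order of 0.39. The bond from O9 to the ring shows a C7-O9 bond order of 1.38.

Which partner gives electrons? In the calculation, the substrate has given up charge at the saddle point, and the chloromethane has taken up charge at the saddle point.

What remains is the height of the step. Both geometries and energies were produced by OrbMol v2, which is a neural network potential. For the energies, gas-phase free energy (Grimme's treatment of low modes, 298 K, 1 atm) is meant, counted from the separated molecules, where nothing else is named. Reaching the saddle point costs a barrier of 25.3 kcal/mol. What of the products? The step comes with a 21.1 kcal/mol reaction energy between the separated, relaxed molecules of both sides. The path began from a single initial conformer. The potential approximates ωB97M-V/def2-TZVPD.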